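The bond to make in `CCC[C:8]#[N+:7][CH-:4][C:2](CC)=[O:5]>>CCC[c:8]1[n:7][cH:4][c:2](CC)[o:5]1` is C8-O5; no bond breaks outright. On the left, C8 carries the propyl chain and is triple-bonded to N7. O5 is the carbonyl oxygen on C2, and C2 also carries the ethyl group. N7 bears a formal plus charge and C4 a formal minus charge; neither formal charge is left on the right. Joining O5 to C8 closes a ring through C8, N7, C4, C2 and O5. C2-O5 drops to a single bond. C4-C2 gains double-bond character. C8-N7, drawn triple on the left, is a ring bond on the right.

The step drawn here, read from left to right, is a ring closure of a C-acyl nitrile ylide to an oxazole.

How high is the saddle point between these two ends? And which number deserves the name "the barrier", when one saddle point can be quoted in several correct ways? What does each kind of energy give for this step, and from which zero is each value counted?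

Start with the bare number. The setting, unless another is named: electronic energy, ωB97M-V/def2-TZVP//B3LYP-D3(BJ)/def2-SVP, the gas phase, with a barrier measured from the reactant at its lowest located minimum. On that footing the step has a barrier of 1.3 kcal/mol at ωB97M-V/def2-TZVP//B3LYP-D3(BJ)/def2-SVP in the gas phase, in electronic energy, above the reactant at its lowest located minimum.

Now the ladder of energy kinds, one rung at a time. With zero-point energy included, the step has a barrier of 1.1 kcal/mol at ωB97M-V/def2-TZVP//B3LYP-D3(BJ)/def2-SVP in the gas phase, in electronic energy with zero-point energy, above the reactant at its lowest located minimum. Going from electronic energy to electronic energy with zero-point energy at B3LYP-D3(BJ)/def2-SVP in the gas phase moves the barrier, counted from the reactant at its lowest located minimum, by 0.2 kcal/mol: the two values count as about the same.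

The enthalpy of activation is the enthalpy difference between the saddle point and the reactant. The enthalpy rung comes out as a barrier of 0.6 kcal/mol at ωB97M-V/def2-TZVP//B3LYP-D3(BJ)/def2-SVP in the gas phase, in enthalpy, above the reactant at its lowest located minimum. Going from electronic energy to enthalpy at B3LYP-D3(BJ)/def2-SVP in the gas phase moves the barrier, counted from the reactant at its lowest located minimum, by 0.7 kcal/mol: the two values count as about the same.

Free energy is the next rung, and the step there has a barrier of 1.9 kcal/mol at ωB97M-V/def2-TZVP//B3LYP-D3(BJ)/def2-SVP in the gas phase, in free energy (harmonic, 1 atm), above the reactant at its lowest located minimum. Going from electronic energy to free energy (harmonic, 1 atm) at B3LYP-D3(BJ)/def2-SVP in the gas phase moves the barrier, counted from the reactant at its lowest located minimum, by 0.6 kcal/mol: the two values count as about the same. The low modes can get their own treatment, and the version after Grimme comes to a barrier of 1.6 kcal/mol at ωB97M-V/def2-TZVP//B3LYP-D3(BJ)/def2-SVP in the gas phase, in free energy (low modes after Grimme, 1 atm), above the reactant at its lowest located minimum.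

The standard state is the top rung of this ladder. With harmonic modes, the molar standard state gives a barrier of 1.9 kcal/mol at ωB97M-V/def2-TZVP//B3LYP-D3(BJ)/def2-SVP in the gas phase, in free energy (harmonic, 1 M), above the reactant at its lowest located minimum. With the Grimme treatment, the same standard state gives a barrier of 1.6 kcal/mol at ωB97M-V/def2-TZVP//B3LYP-D3(BJ)/def2-SVP in the gas phase, in free energy (low modes after Grimme, 1 M), above the reactant at its lowest located minimum.

Then the zero of the count. The reactant is one molecule, so there are no partners to separate and no complex to count from. The path does have its own reactant end, though, and that minimum is a starting point in its own right. Counted from there, the step has a barrier of 1.3 kcal/mol at ωB97M-V/def2-TZVP//B3LYP-D3(BJ)/def2-SVP in the gas phase, in electronic energy, above the minimum at the reactant end of the path.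

Where does the step lead? The closure has a reaction energy of -37.4 kcal/mol at B3LYP-D3(BJ)/def2-SVP in the gas phase, in electronic energy, between the minima at the two ends of the path. It also has a reaction energy of -46.5 kcal/mol at ωB97M-V/def2-TZVP//B3LYP-D3(BJ)/def2-SVP in the gas phase, in electronic energy, between the minima at the two ends of the path.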